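`[Rh+2:1]<-1<-2<-3<-4([O:3]C(C(C)(C)C)=[O:2])(<-[n:6]5c6n(cc(C(=O)O)c(=O)c6cc(c5-c5ccnc[cH:4]5)F)CC)<-[c]5(C)[c-]4(C)[c]1(C)[c]3([c]52C)C`

Both sides of this step keep the same fused ring core, with its ethyl group on nitrogen, its fluorine, its ring ketone and its carboxylic acid, and N6 of that core stays on Rh1. You asked which atoms actually move, and the answer starts from the drawing: `[Rh+2:1]<-1<-2<-3<-4([O:3]C(C(C)(C)C)=[O:2])(<-[n:6]5c6n(cc(C(=O)O)c(=O)c6cc(c5-c5ccnc[cH:4]5)F)CC)<-[c]5(C)[c-]4(C)[c]1(C)[c]3([c]52C)C>>[Rh+2:1]<-1<-2<-3<-4<-5(<-[c]6(C)[c]5([c-]4([c]2([c]36C)C)C)C)([c:4]2cnccc2-c2[n:6]1c1c(c(c(C(O)=O)cn1CC)=O)cc2F)<-[O:3]=C([OH:2])C(C)(C)C`. What happens here is a carbon-hydrogen cleavage at rhodium in which a bound carboxylate takes the hydrogen. The ligands of Rh1 at the start include pentamethylcyclopentadienyl and pivalate. Both geometries and energies come from OrbMol v2, a neural network potential. A pyridine ring hangs from the carbon beside N6, and C4 on that ring carries H4. O3 of the pivalate is the atom on Rh1, and O2 stands on the same carbon as O3. As drawn, Rh1-C4 and H4-O2 form, and C4-H4 breaks. What ends up on the metal is a ring running through Rh1, N6 and C4, along with a pivalic acid held by O3.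

What do the marks around the metal stand for? Arrows in the drawing mark atoms through which ligands lend electrons to the metal, and arrows from neighbouring carbons stand for one side-on hold. Where does C4 sit before anything happens? The drawing omits it, but at the start C4 is in contact with Rh1.

How does the new bond build up along the path? Rh1-C4 runs from 2.51 Å in the starting form to 2.18 Å at the top of the barrier and to 2.01 Å in the final form. And how does the hydrogen cross from carbon to oxygen? C4-H4 passes from 1.09 Å in the starting form to 1.30 Å at the top of the barrier. H4-O2 is 1.33 Å at the top of the barrier and 0.98 Å in the final form. What line does it follow at the saddle? At the top of the barrier the angle C4-H4-O2 comes to 167°. How do the atoms around the metal arrange themselves? At the top of the barrier the angle O3-Rh1-C4 comes to 92°. The angle N6-Rh1-C4 is 76° at the top of the barrier and 79° in the final form. Do the nitrogen and the pivalate keep their hold on the metal throughout? Rh1-N6 goes from 2.23 Å through 2.22 Å at the top of the barrier to 2.21 Å, and Rh1-O3 goes from 2.07 Å through 2.12 Å at the top of the barrier to 2.18 Å.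

Now for the energies. OrbMol v2 imitates ωB97M-V/def2-TZVPD, and a small network taught at this level on like steps corrected the electronic energies. What charge does the system carry? The complex holds a single positive charge in all, with no counterion. Values are gas-phase electronic energy, counted from the starting minimum. The path passes through a saddle point 9.0 kcal/mol above the start. One initial conformer lies behind the barrier. Where does the path finish? The end lies 11.1 kcal/mol below the start.

What stands behind that zero? The start is the form with one arm of the carboxylate free, and the cost of getting there from the chelate is not counted. And what else does the count leave aside? Electronic energies include no zero-point energy, and a hydrogen moves in this step.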